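`C=C[N:3]=[N+:1]=[N-:8].FC(F)(F)C[C:9]#[CH:4]>>C=C[n:3]1[n:1][n:8][cH:4][c:9]1CC(F)(F)F`

`C=C[N:3]=[N+:1]=[N-:8].C1COC(C[C:9]#[CH:4])O1>>C=C[n:3]1[n:1][n:8][cH:4][c:9]1CC1OCCO1`

As drawn, from left to right, either reaction is a 1,3-dipolar cycloaddition of an azide to an alkyne.

Both reactions start from one azide, vinyl azide, a chain of three nitrogen atoms, N3, N1 and N8, with the vinyl group on N3 and N8 at the free end. The alkyne keeps one frame in both: a terminal alkyne whose C4 carries hydrogen and whose C9 carries a methylene carbon. In each reaction two bonds form, N3-C9 and N8-C4, and they close a five-membered ring of N3, N1, N8, C4 and C9. As drawn, no bond breaks outright; the triple bond C9-C4 becomes a ring double bond. The one group that is changed stands on the methylene carbon. In the trifluoromethyl member it is a carbon bearing three fluorine atoms; in the 1,3-dioxolan-2-yl member it is a saturated ring of five atoms, three carbons and two oxygens, joined through the carbon between the two oxygens. In either member the group stands on no reacting atom: the methylene carbon lies between it and C9, a ring atom of the product. The products are triazoles, each with the vinyl group on N3, hydrogen on C4, and the methylene carbon with its group on C9, next to N3.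

The numbers compared are electronic energies in the gas phase; the energies at both levels rest on the geometries optimised at B3LYP-D3(BJ)/def2-SVP; a gap is called only where it is larger than 1.0 kcal/mol; both members' barriers are counted from the separated molecules. At B3LYP/def2-SVP the barrier is 19.1 kcal/mol for the trifluoromethyl member and 18.5 kcal/mol for the 1,3-dioxolan-2-yl member; with 0.6 kcal/mol between the two, the barriers are too close to call. The trifluoromethyl member's barrier stands at 13.9 kcal/mol and the 1,3-dioxolan-2-yl member's at 11.5 kcal/mol at B3LYP-D3(BJ)/def2-SVP: the two lie 2.4 kcal/mol apart, and the 1,3-dioxolan-2-yl member has the lower barrier. Set against B3LYP/def2-SVP, B3LYP-D3(BJ)/def2-SVP moves the trifluoromethyl member's barrier by -5.2 kcal/mol and the 1,3-dioxolan-2-yl member's by -7.0 kcal/mol; taken as the 1,3-dioxolan-2-yl member's barrier less the trifluoromethyl member's, the gap is -0.6 kcal/mol at B3LYP/def2-SVP and -2.4 kcal/mol at B3LYP-D3(BJ)/def2-SVP, a move of 1.8 kcal/mol. With 420 pairs of 327 reactions of this class counted, the median size of a barrier's move is 6.4 kcal/mol, that of a gap's move 0.6 kcal/mol; 1.4 kcal/mol or less holds for eight of ten gaps; of the 213 pairs whose gap is called at B3LYP/def2-SVP, the order is kept at B3LYP-D3(BJ)/def2-SVP by 163, turned round by 7 and too close to call for 43; the count holds this pair too. Turning to a further pair of the class, what the gap is at B3LYP/def2-SVP serves as the estimate at B3LYP-D3(BJ)/def2-SVP, and 1.4 kcal/mol is what eight of ten keep within; the barriers themselves move at least twice as far: 6.4 kcal/mol in the median against 0.6 kcal/mol; what is counted is how the change of level carries through a pair, not the error of either level. Worked on this pair: a move of 1.8 kcal/mol, beyond the 1.4 kcal/mol that eight of ten keep; too close to call at B3LYP/def2-SVP, the pair's order is called at B3LYP-D3(BJ)/def2-SVP: the 1,3-dioxolan-2-yl member has the lower barrier.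

How often such an estimate holds was counted on some computed cases of the class; for further cases it may hold less often.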